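`C[CH2:7][OH:4].FC(F)[C:1](C1OCCO1)=[O:6]>>C[CH:7]=[O:4].FC(F)[C@@H:1](C1OCCO1)[OH:6]`

`C[CH2:7][OH:4].FC(F)[C:1](c1ccncc1)=[O:6]>>C[CH:7]=[O:4].FC(F)[C@H:1](c1ccncc1)[OH:6]`

The two reactions drawn here belong to one class: read from left to right, each is an uncatalysed transfer of two hydrogens from an alcohol to a carbonyl group.

In both the 1,3-dioxolan-2-yl member and the 4-pyridyl member, one partner is ethanol: C7 carries a methyl group, O4, H7 and a further hydrogen, and O4 carries H4. The other partner in each is a ketone whose carbonyl carbon C1 is double-bonded to O6 and carries a difluoromethyl group. The bond changes are drawn alike in the two members. H7-C1 forms and H4-O6 forms; H7-C7 breaks and O4-H4 breaks. C1-O6, double in the ketone, is single in the product, and C7-O4, single in ethanol, is double in the product.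

The one group that differs stands directly on C1, an atom that gains a bond. In the 1,3-dioxolan-2-yl member it is a saturated five-membered ring holding two oxygens, joined to C1 through the ring carbon between those oxygens. In the 4-pyridyl member it is a pyridine ring, joined to C1 through the ring carbon opposite the ring nitrogen. No atom of either ring carries a bond that forms or breaks. Each reaction gives acetaldehyde and a secondary alcohol, in which C1 bears the former H7, the hydroxyl group of O6 and the former H4, the difluoromethyl group and the ring.

Gaps of 1.0 kcal/mol or less are left uncalled; one set of geometries, from the gas phase, serves both media; a barrier means, for both members, the height above the separated molecules; the barriers are given in electronic energy, all of them at B3LYP-D3(BJ)/def2-SVP.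

In the gas phase the barrier is 9.5 kcal/mol for the 1,3-dioxolan-2-yl member and 16.9 kcal/mol for the 4-pyridyl member; between the two lies a gap of 7.4 kcal/mol, the 1,3-dioxolan-2-yl member being the lower.

In a conductor-like polarizable continuum model of acetonitrile the calculation gives 13.4 kcal/mol for the 1,3-dioxolan-2-yl member and 18.3 kcal/mol for the 4-pyridyl member; the gap is 4.9 kcal/mol, and the lower barrier is the 1,3-dioxolan-2-yl member's.

From the gas phase to the conductor-like model of acetonitrile the 1,3-dioxolan-2-yl member's barrier moves by +3.9 kcal/mol and the 4-pyridyl member's by +1.4 kcal/mol; taken as the 4-pyridyl member's barrier less the 1,3-dioxolan-2-yl member's, the gap is +7.4 kcal/mol in the gas phase and +4.9 kcal/mol in the conductor-like model of acetonitrile, a move of 2.5 kcal/mol.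

With 251 pairs of 227 reactions of this class counted, a gap moves by 0.4 kcal/mol in the median where a barrier moves by 2.4 kcal/mol (sizes alone), and by 0.9 kcal/mol or less in eight pairs of ten; 135 of the pairs have a gap that is called in the gas phase: in the conductor-like model of acetonitrile the order is kept in 110 of these, turned round in none and too close to call in 25; this pair is one of those counted.

Should a further pair of this class come up, the gap in the gas phase carries over to the conductor-like model of acetonitrile as it is, within 0.9 kcal/mol in eight cases of ten; a single barrier is another matter: its median move, 2.4 kcal/mol, is at least twice the gap's, 0.4 kcal/mol; none of these numbers says how accurate the continuum model is.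

This pair's gap moves by 2.5 kcal/mol, beyond the allowance of 0.9 kcal/mol; the 1,3-dioxolan-2-yl member has the lower barrier in the gas phase and in the conductor-like model of acetonitrile alike: the order holds.

How often such an estimate holds was counted on some computed cases of the class; for further cases it may hold less often.

B3LYP-D3(BJ)/def2-SVP puts the gas-phase barriers too low: on the same geometries ωB97M-V/def2-TZVP gives 19.8 kcal/mol for the 1,3-dioxolan-2-yl member and 25.9 kcal/mol for the 4-pyridyl member.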